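We start at the reactant end of the path, with the two molecules as drawn on the left of the arrow, and the whole step in one line: `[CH2:1]=[N+:3]=[N-:5].C[C:7]#[C:8]c1ccccc1F>>C[C:7]1=[C:8](c2ccccc2F)[N:5]=[N:3][CH2:1]1`. On the left stands `[CH2:1]=[N+:3]=[N-:5]`, a chain of three heavy atoms: C1 is a methylene end, N3 is the central nitrogen with the positive formal charge, and N5 is the terminal nitrogen with the negative one. Beside it stands `C[C:7]#[C:8]c1ccccc1F`, where C7 carries a methyl group and C8 carries a phenyl ring with a fluorine on the ring carbon next to the point of attachment. The step drawn here, read from left to right, is a 1,3-dipolar cycloaddition of a diazo compound to an alkyne.

Reading across the arrow, C1-C7 forms and N5-C8 forms, so a ring of five atoms closes: C1, N3, N5, C8, C7. C1-N3 drops to a single bond, and C7-C8, drawn triple on the left, is drawn double on the right. The methyl group stays on C7 and the aryl ring stays on C8, so in the ring the methyl-bearing carbon is bonded to C1 and the aryl-bearing carbon to N5.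

Several things are open, and we ask each one where the path reaches it. We fix our terms here: unless the sentence names something else, read every energy as electronic energy at B3LYP-D3(BJ)/def2-SVP in the gas phase and every barrier as measured from the complex of the two partners. By bond order is meant the Wiberg bond order in the IAO basis.

Let us look at the pairs C1 with C7 and N5 with C8: at 4% of the stretch of the path in which the bonds change, the electronic energy at B3LYP-D3(BJ)/def2-SVP in the gas phase is 13.8 kcal/mol above the complex of the two partners, with C1-C7 at 2.55 Å (bond order 0.08), N5-C8 at 2.67 Å (0.05).

Where does the transition state lie on this stretch? The transition state lies at 28% of the stretch of the path in which the bonds change. How far have the two forming bonds come there? The two forming bonds have made 26% of their change in bond order at the transition state, on average: by that measure (under 40% early, over 60% late) it is early; where it lies on the way, in per cent of the stretch, is another measure. How high is the climb to it? The calculation finds a barrier that comes to 20.5 kcal/mol above the complex of the two partners, in electronic energy at B3LYP-D3(BJ)/def2-SVP in the gas phase. Beside it stands a barrier that comes to 22.4 kcal/mol above the complex of the two partners, in electronic energy at ωB97M-V/def2-TZVP//B3LYP-D3(BJ)/def2-SVP in the gas phase.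

Do C1-C7 and N5-C8 change together or one after the other? Along the path C1-C7 changes before N5-C8. C1-C7 has made half of its change by 38% of the stretch of the path in which the bonds change, and N5-C8 has made half of its change by 59% of that stretch. The path has a single stage.

We turn to C1-C7 and N5-C8 once more: at 75% of the stretch of the path in which the bonds change, the electronic energy at B3LYP-D3(BJ)/def2-SVP in the gas phase is 13.1 kcal/mol below the complex of the two partners, with C1-C7 at 1.56 Å (bond order 0.95), N5-C8 at 1.95 Å (0.70). At 75% of that stretch the path is not yet at its end: the energy there lies 32.0 kcal/mol above the minimum at the product end of the path. The step comes out with a reaction energy of -45.1 kcal/mol between the minima at the two ends of the path, in electronic energy at B3LYP-D3(BJ)/def2-SVP in the gas phase.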